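Student: Which bonds change in this step, and what stands on each side of the arrow?

Tutor: Take the groups off the drawing, `CNC(=O)[C@H]1C[C@@H:5]2[CH:8]=[CH:3][C@@:2]1(C(=O)OC)[C:9](=O)[O:6]2>>CNC(=O)[C@H]1C[CH:5]=[CH:8][CH:3]=[C:2]1C(=O)OC.O=[C:9]=[O:6]`.

The step drawn here, read from left to right, is a retro-Diels-Alder loss of carbon dioxide from the bicyclic adduct of a 2-pyrone and an alkene.

C2 is quaternary and carries the methyl ester group, and the ring carbon next to C2 carries the methylamide group. C5 carries one hydrogen, and the ring methylene group stands next to C5. On the left stands one molecule, a six-membered carbon ring spanned by a two-atom bridge of C9 and O6. C9 also bears a carbonyl oxygen. C2-C9 and C5-O6 tie this bridge to the ring. C2, C3, C8, C5, O6 and C9 form a second six-membered ring, and inside it C3 and C8 share a carbon-carbon double bond.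

On the right stand two molecules: carbon dioxide, which holds C9, O6 and the carbonyl oxygen of C9, and the six-membered carbon ring with its bridge gone. Neither of them holds a bond between two atoms that were unbonded on the left. C2-C9 breaks, and C5-O6 breaks. C2-C3 rises to a double bond, C8-C5 rises to a double bond, and C3-C8 drops to a single bond, which leaves a diene in the ring. O6-C9 rises to a double bond, and C9 ends with two double bonds to oxygen. C2 and C5 are stereocentres on the left; each is a doubly bonded ring carbon on the right.

The geometries, the harmonic frequencies and the energies all come from one level, B3LYP-D3(BJ)/def2-SVP in the gas phase; both reaction energies are differences between the separate, relaxed molecules of the two sides, product side less reactant side; in this class one molecule becomes two; each species counts as an ideal gas at 1 atm, 298.15 K.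

The electronic reaction energy of this step, -12.8 kcal/mol, becomes -27.3 kcal/mol in free energy: the correction amounts to -14.5 kcal/mol.

By itself the entropy term is -12.7 kcal/mol: each of the two products has translation and rotation of its own, where the one reactant had a single share; the rest of the correction, -1.8 kcal/mol, is zero-point energy and thermal enthalpy.

For the 8,144 computed steps of whatever class in which one molecule becomes two, the largest with 24 non-hydrogen atoms, the median correction is -15.1 kcal/mol, four in five from -17.1 kcal/mol to -13.3 kcal/mol; for a similar step of a class not counted here: take 15.1 kcal/mol off its electronic reaction energy; margin 2.0 kcal/mol. The margin is too narrow for some kinds of splitting, though, which take off about 18 kcal/mol.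

In this class by itself 384 steps are counted: a median correction of -15.2 kcal/mol, with four in five from -15.6 kcal/mol to -14.8 kcal/mol; this step's own correction lies over that range.

On a further step of the class the estimate of the reaction energy in free energy is its electronic reaction energy less 15.2 kcal/mol, give or take 0.4 kcal/mol, as far as that range reaches from the median; a margin here is on the correction alone, not on the reaction energy's own accuracy.

This step by the coarser rule: -27.9 kcal/mol, against -27.3 kcal/mol from the calculation, a gap of 0.6 kcal/mol, inside that rule's margin of 2.0 kcal/mol.

The class's rule on this step: -12.8 kcal/mol less 15.2 kcal/mol gives -28.0 kcal/mol, 0.7 kcal/mol from the computed -27.3 kcal/mol, outside the class's margin of 0.4 kcal/mol; on this step the rule by the count of molecules is the closer of the two.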